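Exam question: for the step `c1ccc([S@:3]([CH2:6][CH:9]=[CH2:4])=[O:5])nc1>>c1ccc([S:3][O:5][CH2:4][CH:9]=[CH2:6])nc1`, which bonds change, what sits at the reacting atoms, and what barrier does the calculation give for it at two levels of theory?

C4-O5 has to be made, and C6-S3 has to be broken.

As drawn, from left to right, this step is a [2,3]-sigmatropic rearrangement of an allylic sulfoxide or selenoxide (the Mislow-Evans type).

The reactant `[CH2:4]=[CH:9][CH2:6][S@:3](=[O:5])c1ccccn1` is a sulfoxide whose sulfur, S3, is drawn as a stereocentre. S3 bears three groups: O5 through a double bond, the methylene carbon C6 of an allyl chain, and a pyridine ring through the ring carbon next to the nitrogen. The chain runs from C6 to the methine carbon C9 and on to the terminal methylene carbon C4, with a double bond between C9 and C4. The chain carries only hydrogens beyond S3, and the pyridine ring carries one group, S3 itself. O5 is linked to C4 through S3, C6 and C9. At the saddle point the reacting atoms form a ring of five atoms: S3, O5, C4, C9 and C6.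

Three bonds change their order in the same step. C9-C6 rises to a double bond, C4-C9 drops to a single bond, and S3-O5 drops to a single bond.

What is new in the product `[CH2:6]=[CH:9][CH2:4][O:5][S:3]c1ccccn1` is the link from sulfur through oxygen to the allyl chain: S3 now bears the pyridine ring and O5 and carries no stereo mark, O5 bears C4, and C6 is now the terminal methylene of the alkene.

Geometries from B3LYP-D3(BJ)/def2-SVP; on them electronic energies in the gas phase, barriers from the reactant at its lowest located minimum.

This step's barrier is 23.8 kcal/mol at M06-2X/def2-TZVP and 24.8 kcal/mol at ωB97M-V/def2-TZVP: it moves by +1.0 kcal/mol.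

In its class, 99 steps computed alike, the same change comes to +0.4 kcal/mol in the median and to between -0.2 kcal/mol and +1.0 kcal/mol in eight of ten: this step lies at the upper edge of that span.

A small median move, +0.4 kcal/mol: what counts on a next step of this class computed alike is the allowance, 0.6 kcal/mol around the barrier at M06-2X/def2-TZVP with the median added: it held in eight of ten or more of these steps.

For this step too the sum came within the allowance: 24.2 kcal/mol, 0.6 kcal/mol from its barrier at ωB97M-V/def2-TZVP; without the median added the miss is 1.0 kcal/mol; this step is one of the 99 steps counted.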